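A: Seeing only `[CH2:4]=[CH:6][O:3][CH2:1][C:5](=[CH2:8])Cl` and `[CH2:1]=[C:5](Cl)[CH2:8][CH2:4][CH:6]=[O:3]`, the forecaster thought of six atoms closing into a cycle: O3, C6, C4, C8, C5 and C1. The drawing gives the bookkeeping. C4-C8 forms and O3-C1 breaks. C6-O3 rises to a double bond, and C1-C5 rises to a double bond. C4-C6 drops to a single bond, and C5-C8 drops to a single bond. The chlorine stays on C5 throughout.

B: And the six atoms are arranged as a boat here. What did the forecaster make of that?

A: The forecaster reasoned that a boat would eclipse the two fragments and push C6 and C5 toward each other. It expected this to cost energy against the staggered alternative.

B: And the chlorine?

A: The forecaster judged that the chlorine would take no direct part in either bond change. It expected only a small help from the chlorine, so that the boat penalty should decide the size of the barrier.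

B: What about the geometry of the saddle point?

A: The forecaster pictured a balanced rearrangement. The carbon-oxygen bond should be clearly stretched, and the new carbon-carbon contact should still be long. It guessed that the transition state would lie between the two ends of the path, leaning to neither.

B: Then the geometry comes next. How long are the two bonds?

A: The calculation starts from O3-C1 measuring 1.41 Å at the reactant end of the path and ends with C4-C8 measuring 1.54 Å at the product end of the path. In between, the saddle point shows C4-C8 at 2.35 Å and O3-C1 at 1.90 Å at the transition state.

B: Lengths are one gauge. What do the bond orders say?

A: A word on definitions: the charges are IAO charges and the bond orders are of Wiberg's kind, in the IAO basis, at B3LYP-D3(BJ)/def2-SVP. By that gauge, O3-C1 has covered 53% of the way to its product bond order at the transition state, and C4-C8 has covered 32% of the way to its product bond order. The calculation also finds that on average the two forming and breaking bonds stand at 43% of their change in bond order, with a synchronicity of 0.76 at the transition state.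

B: Is there any pause on the way?

A: According to the calculation, along the path the bonds change in one stage.

B: Does the oxygen pick up charge?

A: The calculation gives a charge of -0.32 e on O3 at the reactant end of the path and a charge of -0.40 e on O3 at the transition state.

B: Now the energy. What is the convention?

A: For everything that comes now, the level is M06-2X/def2-TZVP//B3LYP-D3(BJ)/def2-SVP in the gas phase and the energies are given in electronic energy, unless something else is named; a barrier is counted from the reactant at its lowest located minimum. The calculation gives a barrier of 37.9 kcal/mol in electronic energy above the reactant at its lowest located minimum at M06-2X/def2-TZVP//B3LYP-D3(BJ)/def2-SVP in the gas phase.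

B: How does the choice of functional show up in that number?

A: The calculation finds that on this one geometry the barrier in electronic energy above the reactant at its lowest located minimum in the gas phase comes to 31.8 kcal/mol at B3LYP-D3(BJ)/def2-SVP, 30.2 kcal/mol at B3LYP-D3(BJ)/def2-TZVP, 34.7 kcal/mol at PBE0-D3(BJ)/def2-SVP, 38.5 kcal/mol at ωB97X-D/def2-SVP and 37.9 kcal/mol at M06-2X/def2-TZVP.

B: And the far side of the path?

A: The calculation gives a reaction energy of -16.1 kcal/mol in electronic energy between the separate, relaxed molecules of the two sides at M06-2X/def2-TZVP//B3LYP-D3(BJ)/def2-SVP in the gas phase.

B: Then take the guesses one at a time, beginning with the height.

A: On the barrier, the blind forecast of 35.0 kcal/mol for the barrier in electronic energy above the reactant at its lowest located minimum at M06-2X/def2-TZVP//B3LYP-D3(BJ)/def2-SVP in the gas phase came out 2.9 kcal/mol too low.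

B: The new carbon-carbon bond?

A: For that length, the blind forecast of 2.30 Å for C4-C8 at the transition state came out 0.05 Å too short, which counts as a hit.

B: The carbon-oxygen bond?

A: There, the forecast of 1.95 Å for O3-C1 came out 0.05 Å too long, which counts as a hit.

B: And the place of the saddle point along the path?

A: On that point, the blind forecast that the transition state would be central holds: the transition state is central.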